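On seeing the allyl vinyl ether `c1ccc(C/[CH:3]=[CH:9]\[O:2][CH2:6][CH:7]=[CH2:1])cc1` beside the aldehyde `c1ccc(C[C@@H:3]([CH2:1][CH:7]=[CH2:6])[CH:9]=[O:2])cc1`, the forecaster thought at once of an allyl group moving from oxygen to carbon through a cyclic arrangement of the reacting atoms. The drawn structures fix what has to happen. O2 carries the allyl chain through C6, and C6 is joined by way of C7 to the terminal methylene C1. On the other side of O2 stands C9, which is doubly bonded to C3, and C3 bears the benzyl group. In the product the O2-C6 bond is lost and C3-C1 is a new bond. C9-O2 rises to a double bond and so does C6-C7, whereas C3-C9 drops to a single bond and C7-C1 does likewise. C3 ends up as a stereocentre that carries the benzyl group, the allyl group and the aldehyde carbon.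

The forecaster reasoned that the benzyl group on C3 would neither help nor hamper the shift to any degree that counts. With no strongly polarising substituent in the molecule, it expected the barrier to be that of a plain aliphatic rearrangement of this type in the gas phase. On the geometry, the forecaster argued that the departure of the allyl carbon from oxygen should run ahead of the joining of the two carbon ends. It reasoned that carbonyl character developing at C9 and O2 would support the vinyl fragment during that departure. The forming carbon-carbon contact was therefore expected to be long, and the breaking carbon-oxygen bond was expected to be stretched past its normal length. On the position of the saddle point, the forecaster thought that the aldehyde should lie below the enol ether in energy, so that the transition state would stand closer to the reactant. Both bonds were expected to be partly developed there, yet the forecaster judged the transition state to be early.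

In the optimised saddle point the reacting atoms form a ring of six atoms in a chair shape, and the path runs in one stage. The carbon ends come first: the structure has a C3-C1 distance of 2.41 Å at the transition state, against a C3-C1 distance of 1.55 Å at the product end of the path. The blind forecast of 2.25 Å for C3-C1 at the transition state was 0.16 Å too short. The bond to oxygen starts from an O2-C6 distance of 1.42 Å at the reactant end of the path, and the saddle point shows an O2-C6 distance of 1.94 Å at the transition state. For this bond, the forecast of 1.92 Å for O2-C6 was 0.02 Å too short, which counts as a hit.

Lengths alone do not tell how much bonding remains, and a convention is needed for that question: charges are IAO charges and bond orders are Wiberg bond orders in the IAO basis, at B3LYP-D3(BJ)/def2-SVP. The analysis of the saddle point assigns a C3-C1 bond order of 0.28 at the transition state and an O2-C6 bond order of 0.43. The four bonds of the ring that only change their order stand in between single and double. On the vinyl side the analysis finds a C9-O2 bond order of 1.39 and a C3-C9 bond order of 1.49. On the allyl side it finds a C6-C7 bond order of 1.39 and a C7-C1 bond order of 1.55. Expressed as progress, C3-C1 stands at 30% of its change in bond order, while O2-C6 stands at 55% of its change in bond order. The same analysis yields a synchronicity of 0.70 at the transition state. The charge on oxygen can be followed along the path as well: O2 bears a charge of -0.34 e on O2 at the reactant end of the path and a charge of -0.43 e on O2 at the transition state. The mean of the two contacts locates the saddle point on the way from ether to aldehyde: on average the two forming and breaking bonds stand at 42% of their change in bond order. The blind forecast that the transition state would be early does not hold: the transition state is central.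

What remains is the energy, and here too a convention applies: unless something else is named, an energy here is an electronic energy at ωB97M-V/def2-TZVP on geometries from B3LYP-D3(BJ)/def2-SVP in the gas phase, and a barrier is counted from the reactant at its lowest located minimum. The two sides of the reaction are separated by a -19.3 kcal/mol reaction energy in electronic energy between the separate, relaxed molecules of the two sides at ωB97M-V/def2-TZVP//B3LYP-D3(BJ)/def2-SVP in the gas phase. The climb to the chair comes out as a 31.2 kcal/mol barrier in electronic energy above the reactant at its lowest located minimum at ωB97M-V/def2-TZVP//B3LYP-D3(BJ)/def2-SVP in the gas phase. Against this number, the blind forecast of 31.0 kcal/mol for the barrier in electronic energy above the reactant at its lowest located minimum at ωB97M-V/def2-TZVP//B3LYP-D3(BJ)/def2-SVP in the gas phase was 0.2 kcal/mol too low, which counts as a hit.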